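`CC(C)/[CH:1]=[CH:5]\[O:9][CH2:8]/[CH:4]=[CH:3]/C`

Two bonds carry this rearrangement: C1-C3 forms and O9-C8 breaks. In the reactant `CC(C)/[CH:1]=[CH:5]\[O:9][CH2:8]/[CH:4]=[CH:3]/C`, O9 joins the enol ether carbon C5 to the allylic methylene C8, and the two ends that must meet, C1 and C3, are the outer carbons of the two double bonds. As drawn, C5-O9 rises to a double bond and becomes the aldehyde carbonyl of `CC(C)[C@@H:1]([C@H:3](C)[CH:4]=[CH2:8])[CH:5]=[O:9]`. C8-C4 rises to a double bond and gives the terminal vinyl group. C1-C5 drops to a single bond, and C4-C3 drops to a single bond. C1 bears the isopropyl group and C3 a methyl group, so the new bond joins two carbons that each become stereocentres in the product.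

At the saddle point the reacting atoms C1, C5, O9, C8, C4 and C3 form a ring of six atoms, and the optimised structure has the boat shape. This saddle point and the minima on both sides of it were optimised at B3LYP-D3(BJ)/def2-SVP in the gas phase; all other levels discussed below are single points on those geometries.

How high is the barrier for this boat saddle point, and how much energy does the step release? How far does each answer depend on the level chosen? A word on convention comes before the energies: what follows is electronic energy at B3LYP-D3(BJ)/def2-SVP in the gas phase wherever nothing else is named, with each barrier counted from the reactant at its lowest located minimum. The calculation gives a barrier of 29.5 kcal/mol in electronic energy above the reactant at its lowest located minimum at B3LYP-D3(BJ)/def2-SVP in the gas phase. The aldehyde side is reached with a -13.5 kcal/mol reaction energy in electronic energy between the separate, relaxed molecules of the two sides at B3LYP-D3(BJ)/def2-SVP in the gas phase.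

The other two basis sets paired with the same functional are taken next. The single points yield a barrier of 27.6 kcal/mol in electronic energy above the reactant at its lowest located minimum at B3LYP-D3(BJ)/6-31G(d)//B3LYP-D3(BJ)/def2-SVP in the gas phase, alongside a -14.6 kcal/mol reaction energy in electronic energy between the separate, relaxed molecules of the two sides at B3LYP-D3(BJ)/6-31G(d)//B3LYP-D3(BJ)/def2-SVP in the gas phase. As for the shift, going from B3LYP-D3(BJ)/def2-SVP to B3LYP-D3(BJ)/6-31G(d)//B3LYP-D3(BJ)/def2-SVP, in electronic energy in the gas phase, lowers the barrier, counted from the reactant at its lowest located minimum, by 1.8 kcal/mol. With the triple-zeta set the result is a barrier of 28.0 kcal/mol in electronic energy above the reactant at its lowest located minimum at B3LYP-D3(BJ)/def2-TZVP//B3LYP-D3(BJ)/def2-SVP in the gas phase, and the step comes with a -12.3 kcal/mol reaction energy in electronic energy between the separate, relaxed molecules of the two sides at B3LYP-D3(BJ)/def2-TZVP//B3LYP-D3(BJ)/def2-SVP in the gas phase. Here going from B3LYP-D3(BJ)/def2-SVP to B3LYP-D3(BJ)/def2-TZVP//B3LYP-D3(BJ)/def2-SVP, in electronic energy in the gas phase, lowers the barrier, counted from the reactant at its lowest located minimum, by 1.5 kcal/mol.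

Two levels built on other functionals remain. One of them returns a barrier of 36.8 kcal/mol in electronic energy above the reactant at its lowest located minimum at ωB97X-D/def2-SVP//B3LYP-D3(BJ)/def2-SVP in the gas phase, paired with a -15.9 kcal/mol reaction energy in electronic energy between the separate, relaxed molecules of the two sides at ωB97X-D/def2-SVP//B3LYP-D3(BJ)/def2-SVP in the gas phase. Against the level of the geometry, going from B3LYP-D3(BJ)/def2-SVP to ωB97X-D/def2-SVP//B3LYP-D3(BJ)/def2-SVP, in electronic energy in the gas phase, raises the barrier, counted from the reactant at its lowest located minimum, by 7.4 kcal/mol. What is shown concerns these five levels and this one saddle point only. The remaining level puts the step at a barrier of 35.7 kcal/mol in electronic energy above the reactant at its lowest located minimum at M06-2X/6-311+G(d,p)//B3LYP-D3(BJ)/def2-SVP in the gas phase, with a -14.3 kcal/mol reaction energy in electronic energy between the separate, relaxed molecules of the two sides at M06-2X/6-311+G(d,p)//B3LYP-D3(BJ)/def2-SVP in the gas phase. For this level, going from B3LYP-D3(BJ)/def2-SVP to M06-2X/6-311+G(d,p)//B3LYP-D3(BJ)/def2-SVP, in electronic energy in the gas phase, raises the barrier, counted from the reactant at its lowest located minimum, by 6.3 kcal/mol.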